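Which bonds have to be made and broken in `CC(C)C[C@@:1]1([N:8](C)C)[N:4]=[N:7]1>>CC(C)C[C:1][N:8](C)C.[N:4]#[N:7]`, and what stands on each side of it?

C1-N4 and C1-N7 are the two bonds that break. The step drawn here, read from left to right, is a loss of dinitrogen from a diazirine to a carbene.

The left side is a single molecule, `CC(C)C[C@@:1]1([N:8](C)C)[N:4]=[N:7]1`, built round a three-membered ring of C1, N4 and N7 in which N4 and N7 are joined by a double bond. C1 is the one carbon of that ring, and outside the ring it bears two substituents: a dimethylamino group, attached through N8, and an isobutyl chain, attached through its methylene end. The right side is two separate molecules. One is dinitrogen, `[N:4]#[N:7]`, which consists of N4 and N7 alone; N4-N7 rises to a triple bond. The other is the carbene `CC(C)C[C:1][N:8](C)C`, where C1 is drawn with two bonds in place of four and bears no hydrogen. No new bond joins two atoms that stand apart on the left side. Every atom on both sides is drawn without a formal charge.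

A reaction energy here is the product side's energy less the reactant side's, taken between the separate, relaxed molecules of the two sides; the class is one in which one molecule becomes two; the geometries, the harmonic frequencies and the energies all come from one level, B3LYP-D3(BJ)/def2-SVP in the gas phase. This step's reaction energy: -14.2 kcal/mol in electronic energy, -17.5 kcal/mol with zero-point energy; the correction is -3.3 kcal/mol. Zero-point energy is what vibrations hold even at absolute zero; one molecule ends as two, so some vibrations have turned into free motion, and the product side holds less zero-point energy. Taking every class together, over 8,144 computed steps in which one molecule becomes two, none larger than 24 non-hydrogen atoms, the middle one of the corrections is -3.8 kcal/mol; four in five stay between -5.0 kcal/mol and -2.4 kcal/mol; where no class is known, take 3.8 kcal/mol off the electronic reaction energy and keep a margin of 1.4 kcal/mol. In this one class 107 steps are counted: median correction -4.1 kcal/mol, four fifths of them between -4.4 kcal/mol and -3.2 kcal/mol; the step told here stands inside that range. To estimate the reaction energy with zero-point energy of a further step of this class, take 4.1 kcal/mol off its electronic reaction energy and allow 0.9 kcal/mol, as far as that range reaches from the median; both margins are on the correction between the two kinds of energy, neither on the level's own error. For this step the count of molecules alone leads to -18.0 kcal/mol, the calculation to -17.5 kcal/mol: a gap of 0.5 kcal/mol, inside the count's margin of 1.4 kcal/mol. With the class known, -14.2 kcal/mol less 4.1 kcal/mol comes to -18.3 kcal/mol, which leaves 0.8 kcal/mol to the computed -17.5 kcal/mol, inside the class's margin of 0.9 kcal/mol; of the two the rule by the count of molecules lands nearer. On the same geometries the more reliable ωB97M-V/def2-TZVP gives this step an electronic reaction energy of -20.4 kcal/mol.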